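`CC[C:1]1(CC)[CH:7]=[CH:9][CH:6]=[CH:4][CH2:10][S:5]1(=O)=O`

Two ethyl groups sit on C1 and two hydrogens on C10, and these two carbons are the ones bonded to S5, which carries two oxo oxygens: `CC[C:1]1(CC)[CH:7]=[CH:9][CH:6]=[CH:4][CH2:10][S:5]1(=O)=O>>CC[C:1](CC)=[CH:7]/[CH:9]=[CH:6]\[CH:4]=[CH2:10].O=[S:5]=O`. The step drawn here, read from left to right, is a cheletropic loss of sulfur dioxide from a 2,7-dihydrothiepine 1,1-dioxide to a hexa-1,3,5-triene whose middle double bond is cis along the chain. Note to self on the reactant `CC[C:1]1(CC)[CH:7]=[CH:9][CH:6]=[CH:4][CH2:10][S:5]1(=O)=O`: it is a seven-membered ring of six carbons and one sulfur. C1 is quaternary, bonded to both ethyl groups, to S5 and to C7. C10 is a methylene between S5 and C4. C7-C9 and C6-C4 are the two ring double bonds, joined through the single bond C9-C6. Both ring bonds to sulfur, C1-S5 and C10-S5, break in this step, and S5 leaves with its two oxygens as `O=S=O`. In the carbon chain, C1-C7, C9-C6 and C4-C10 each rise to a double bond, while C7-C9 and C6-C4 each drop to a single bond. That gives the open triene `[CH2:10]=[CH:4]/[CH:6]=[CH:9]\[CH:7]=[C:1](CC)CC`, with C1 as an alkene carbon bearing two ethyl groups and C10 as a terminal methylene. Gas phase, electronic energies, barriers from the reactant at its lowest located minimum; the geometries come from B3LYP-D3(BJ)/def2-SVP. Between M06-2X/def2-TZVP and ωB97M-V/def2-TZVP this step's barrier moves by +3.0 kcal/mol: from 31.6 kcal/mol to 34.6 kcal/mol. The 109 steps of its class computed alike show +2.7 kcal/mol in the median for that change, eight of ten between +2.5 kcal/mol and +3.0 kcal/mol: this step lies at the upper edge of that span. What carries over to a next step computed alike is the barrier at M06-2X/def2-TZVP plus the class's median, with an allowance of 0.3 kcal/mol, as an estimate of the barrier at ωB97M-V/def2-TZVP: eight of ten or more of the counted steps lay inside. This step itself: 31.6 kcal/mol at M06-2X/def2-TZVP against 34.6 kcal/mol at ωB97M-V/def2-TZVP, 3.0 kcal/mol apart; with the median added 34.3 kcal/mol, 0.3 kcal/mol apart: within the allowance. This step is one of the 109 steps counted.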